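The bonds we have to make in `COC(=O)[C:9]#[N+:5][N-:3]C.CO[C:2]#[C:6]C>>COC(=O)[c:9]1[n:5][n:3](C)[c:2](OC)[c:6]1C` are C9-C6 and N3-C2, and no bond has to break outright. The step drawn here, read from left to right, is a 1,3-dipolar cycloaddition of a nitrile imine to an alkyne. Partner A is `C[N-:3][N+:5]#[C:9]C(=O)OC`, which bears N3, N5 and C9, and partner B is `C[C:6]#[C:2]OC`, which bears C2 and C6.

Which groups stand on the reacting atoms? C9 carries the ester group, N3 a methyl group, C2 the methoxy group and C6 a methyl group. N5 bears no substituent and stands between C9 and N3. The product is a five-membered ring with both new bonds in it. Several things are open for us here. Do C9-C6 and N3-C2 change in one sweep, or does one of them run ahead? Which partner gives electrons to the other? What does it cost to bend each partner into shape?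

Let us go to the saddle point, which has a single imaginary frequency of 323i cm-1. At the transition state the reacting atoms form a ring of five atoms. The new bonds stand at lengths of 2.28 Å for C9-C6 and 2.68 Å for N3-C2 at the transition state. For comparison, the optimised product has a C9-C6 distance of 1.43 Å at the product end of the path and an N3-C2 distance of 1.37 Å. To say how far each bond has come, we fix our terms: charges are IAO charges and bond orders are Wiberg bond orders in the IAO basis, at B3LYP-D3(BJ)/def2-SVP. We then read C9-C6 with a bond order of 0.24 at the transition state and N3-C2 with a bond order of 0.11. C9-C6 has covered 19% of the way to its product bond order, and N3-C2 has covered 9% of the way to its product bond order. For the whole event, the two forming bonds have made 14% of their change in bond order on average, and this is an early transition state. That brings us to the sequence on the board: along the path C9-C6 changes before N3-C2, and along the path the bonds change in one stage.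

Now the electrons. Across the two partners, partner B has given up 0.09 e of charge at the transition state, and partner A has taken up 0.09 e of charge at the transition state. The frontier orbitals pair up this way: the gap from the HOMO of partner A to the LUMO of partner B at B3LYP-D3(BJ)/def2-SVP, 8.0 eV, is larger than the gap from the HOMO of partner B to the LUMO of partner A at B3LYP-D3(BJ)/def2-SVP, 4.9 eV.

And how high is the climb? We settle our convention: here the level is ωB97M-V/def2-TZVP//B3LYP-D3(BJ)/def2-SVP in the gas phase, energies are told in electronic energy and a barrier is measured from the complex of the two partners, save where something else is named. With that in place, the calculation gives a 13.6 kcal/mol barrier at ωB97M-V/def2-TZVP//B3LYP-D3(BJ)/def2-SVP in the gas phase, in electronic energy, above the complex of the two partners. What goes into bending the partners? The electronic distortion energy of partner B at B3LYP-D3(BJ)/def2-SVP in the gas phase, 7.3 kcal/mol, is smaller than that of partner A, 12.2 kcal/mol. Once bent, the partners meet with an electronic interaction energy of -15.0 kcal/mol between the two distorted partners at the transition state at B3LYP-D3(BJ)/def2-SVP in the gas phase. Where does the step end? The path closes with a -117.2 kcal/mol reaction energy at ωB97M-V/def2-TZVP//B3LYP-D3(BJ)/def2-SVP in the gas phase, in electronic energy, between the minima at the two ends of the path.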